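`Cc1nc(NC(=O)OC(C)(C)C)s[c:6]1[C:7]([NH:1][c:5]1c(C(C)(C)C)ccc[c:4]1C)=[O:2]`

Beside the carbonyl carbon C7 sit two rings. C6 belongs to a thiazole ring, with sulfur on one flank and a methyl-bearing ring carbon on the other, and that ring carries a tert-butyl carbamate on its amino group at the far end. N1 holds H1 and the aryl carbon C5, whose benzene ring has a tert-butyl group on one neighbouring carbon and a methyl group on C4. Here is the whole molecule: `Cc1nc(NC(=O)OC(C)(C)C)s[c:6]1[C:7]([NH:1][c:5]1c(C(C)(C)C)ccc[c:4]1C)=[O:2]`. The step is a rotation about the carbon-nitrogen bond in an N-aryl amide. What swings around C7-N1 is the pair H1 and C5, while O2 and the thiazole ring stay on C7. A neural network potential named OrbMol v2 yielded structures and energies.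

Questions before reading anything off. Where do H1 and C5 stand against O2 at each end? How far does C7-N1 stretch on the way over? Does N1 fold out of its plane at the top? Does the aryl ring stay put meanwhile? What does the top cost?

Start with the two ends. In the form it leaves H1 stands on the side of O2, and in the form it reaches C5 does. The torsion angle O2-C7-N1-H1 passes from about -5° in the form it leaves to 50° in the transition state and to about 170° in the form it reaches. At the saddle point the dihedral angle O2-C7-N1-C5 comes to -78°; it is about -165° in the form it leaves and about 0° in the form it reaches. At the transition state H1 and C5 straddle the carbonyl plane and lean toward O2.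

Now the bond that carries the motion, then its neighbours on the carbonyl side. C7-N1 goes from 1.37 Å through 1.44 Å in the transition structure to 1.37 Å. C7-C6 is 1.48 Å in the form it leaves, 1.45 Å at the transition state and 1.48 Å in the form it reaches. C7-O2 comes to 1.21 Å at the transition state, against 1.22 Å in the form it leaves and 1.22 Å in the form it reaches.

Next, what N1 does with its own bonds. The sum of the three bond angles at N1 goes from 358° in the form it leaves to about 340° in the transition structure and to 359° in the form it reaches. The group joined through C5-N1 turns as well. At the saddle point the departure from flat about C5-N1 comes to about 30°; it is about 65° in the form it leaves and about 70° in the form it reaches. The potential was fitted to ωB97M-V/def2-TZVPD.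

Last, the energies. Barriers count from the starting minimum, as gas-phase electronic energy. The path passes over a saddle point 16.1 kcal/mol above the start. The path started from one initial conformer. The end lies at 0.7 kcal/mol against the start, which counts as level. Just one of the two paths over the top was calculated.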